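Two bonds have to be made and one broken in `C[B:8](C)[O:6][CH:2]=[CH2:7].COCC[CH:5]=[O:3]>>COCC[C@@H:5]([CH2:7][CH:2]=[O:6])[O:3][B:8](C)C`: C7-C5 and B8-O3 form, and O6-B8 breaks. As drawn, from left to right, this step is an aldol addition of a boron enolate to an aldehyde over a ring of six in which boron passes from the enolate's oxygen to the aldehyde's. The left side holds two molecules. The enolate `[CH2:7]=[CH:2][O:6][B:8](C)C` has a vinyl group on O6, with C7 as its terminal methylene carbon and C2 as the carbon that bears O6 and one hydrogen; B8 bears two methyl groups in addition to O6. The aldehyde `COCC[CH:5]=[O:3]` has its carbonyl group at C5 and O3, and C5 bears one hydrogen and a chain of two methylene groups that ends in a methoxy group. The right side holds a single open-chain molecule, `COCC[C@@H:5]([CH2:7][CH:2]=[O:6])[O:3][B:8](C)C`, which carries an aldehyde group and a dimethylboryl ether group. Its aldehyde group consists of C2 and O6: C2-O6 rises to a double bond, and C7-C2 drops to a single bond. C7 is now a methylene carbon between C2 and C5. O3-C5 drops to a single bond, and O3 links C5 to B8. In the product C5 has four different substituents, namely hydrogen, O3, C7 and the methoxy-bearing chain, and it is drawn as a stereocentre of defined configuration. The level is B3LYP-D3(BJ)/def2-SVP in the gas phase, for geometries and harmonic frequencies too; throughout this class two molecules become one; both reaction energies are taken between the separate, relaxed molecules of the two sides, the reactant side's energy being taken off the product side's; the free energies refer to 298.15 K and to ideal gases at 1 atm each; by the entropy term is meant minus the temperature times the step's change of entropy: plus where entropy falls, minus where it rises. In electronic energy the reaction energy is -28.8 kcal/mol, in free energy -12.7 kcal/mol: this step's correction comes to +16.1 kcal/mol. +13.2 kcal/mol is the entropy term by itself: two freely moving molecules have become one, which trades translation and rotation for vibration; zero-point energy and thermal enthalpy account for the other +2.9 kcal/mol of the correction. Over all 30,148 computed steps in which two molecules become one, whatever their class, none larger than 28 non-hydrogen atoms, the corrections have their median at +18.1 kcal/mol; +16.0 kcal/mol to +19.8 kcal/mol holds four in five; a step of an unknown class can go by the rule by the count of molecules: add 18.1 kcal/mol to its electronic reaction energy, with a margin of 2.1 kcal/mol. The margin is too narrow for some kinds of joining, though, whose correction is only about 15 kcal/mol. In this class by itself 70 steps are counted: a median correction of +16.3 kcal/mol, with four in five from +15.0 kcal/mol to +16.9 kcal/mol; this step's own correction lies inside that range. The class's own rule puts the reaction energy in free energy of a further step of the class at its electronic reaction energy plus 16.3 kcal/mol, margin 1.3 kcal/mol (how far that range reaches from its median: at least four in five of the counted steps stay within that margin); such a margin covers the correction alone and says nothing of how accurate either reaction energy is. On this step the rule by the count of molecules gives -10.7 kcal/mol against -12.7 kcal/mol computed: 2.0 kcal/mol apart, inside the count's margin of 2.1 kcal/mol. The class's rule yields -28.8 kcal/mol plus 16.3 kcal/mol, that is -12.5 kcal/mol, and leaves 0.2 kcal/mol to the computed -12.7 kcal/mol: inside the class's margin of 1.3 kcal/mol; here the class's rule comes nearer.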